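`COC(=O)C[N+:1]([BH3-:3])=[CH2:8]>>COC(=O)C[N:1]([BH2:3])[CH3:8]`

`COc1ccc([N+:1]([BH3-:3])=[CH2:8])cc1>>COc1ccc([N:1]([BH2:3])[CH3:8])cc1`

As drawn, from left to right, either reaction is a hydride shift from boron to carbon in the Lewis adduct of a borane and an imine.

Both reactions share one reacting core. In each reactant, N1 is joined to boron and to a methylene end: B3 holds three hydrogens, among them H3, and bears the formal negative charge, while N1 bears the formal positive charge and is joined to C8 by a double bond. In the (methoxycarbonyl)methyl member and in the 4-methoxyphenyl member alike, the new bond H3-C8 forms, B3-H3 breaks, and C8-N1 drops to a single bond. B3-N1 is drawn as a single bond on both sides. The one group that is changed stands directly on N1, the atom that carries both B3 and C8, and it is attached to none of B3, H3 or C8. In the (methoxycarbonyl)methyl member it is a methylene carbon bearing a methyl ester. In the 4-methoxyphenyl member it is a benzene ring attached through one ring carbon, with a methoxy group on the ring carbon opposite. Each product is a neutral aminoborane: N1 carries the unchanged group, a methyl group built on C8, which now holds the former H3, and B3, left with two hydrogens.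

One set of geometries, from B3LYP-D3(BJ)/def2-SVP, serves both levels; the numbers compared are electronic energies in the gas phase; for either member a barrier is the height above the reactant at its lowest located minimum; two barriers that lie 1.0 kcal/mol or less apart count as too close to call. The barriers at B3LYP-D3(BJ)/def2-SVP are 27.9 kcal/mol for the (methoxycarbonyl)methyl member and 28.0 kcal/mol for the 4-methoxyphenyl member; at 0.1 kcal/mol apart the two are too close to call. The (methoxycarbonyl)methyl member's barrier stands at 26.1 kcal/mol and the 4-methoxyphenyl member's at 27.5 kcal/mol at ωB97M-V/def2-TZVP; between the two lies a gap of 1.4 kcal/mol, the (methoxycarbonyl)methyl member being the lower. The change from B3LYP-D3(BJ)/def2-SVP to ωB97M-V/def2-TZVP moves the (methoxycarbonyl)methyl member's barrier by -1.8 kcal/mol and the 4-methoxyphenyl member's by -0.5 kcal/mol; the 4-methoxyphenyl member's barrier less the (methoxycarbonyl)methyl member's makes a gap of +0.1 kcal/mol before the change and of +1.4 kcal/mol after, a move of 1.3 kcal/mol. With 130 pairs of 95 reactions of this class counted, by size, the median move is 0.7 kcal/mol for a barrier and 0.8 kcal/mol for a gap, and eight gaps of ten move by 1.5 kcal/mol or less; among the 83 pairs with a called gap at B3LYP-D3(BJ)/def2-SVP the order is the same at ωB97M-V/def2-TZVP for 69, the other way round for none and too close to call for 14; the count takes in this pair too. For a further pair of this class, carry the gap over from B3LYP-D3(BJ)/def2-SVP to ωB97M-V/def2-TZVP unchanged and allow 1.5 kcal/mol, which covers eight cases of ten; a barrier's own median move, 0.7 kcal/mol, does not exceed a gap's 0.8 kcal/mol; none of these numbers says how accurate either level is. Here the gap moves by 1.3 kcal/mol, which is within the allowance of 1.5 kcal/mol; at B3LYP-D3(BJ)/def2-SVP the two are too close to call; at ωB97M-V/def2-TZVP the (methoxycarbonyl)methyl member has the lower barrier.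

How often such an estimate holds was counted on some computed cases of the class; for further cases it may hold less often.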